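Let us sit for a moment in the forecaster's chair. You are handed the structures, the list of bonds that change, the level of theory and the medium, and you are handed no number from the calculation. Here is the step as it lay on the desk: `Fc1c(F)c(F)c([C:5]2=[CH:9][C@@H:8]3[CH:3]=[CH:4][C@H:2]2[CH2:7][CH2:11]3)c(F)c1F>>Fc1c(F)c(F)c(-[c:5]2[cH:9][cH:8][cH:3][cH:4][cH:2]2)c(F)c1F.[CH2:7]=[CH2:11]`. As drawn, from left to right, this step is a retro-Diels-Alder loss of an alkene from a bicyclooctadiene to an arene.

What can you read off the drawing? The reactant is a bicyclic frame with a six-membered ring that carries two double bonds. Those double bonds are C9-C5 and C4-C3. C2 and C8 are the two bridgeheads, and a two-carbon bridge of C7 and C11 spans them. The pentafluorophenyl group sits on C5, right next to C2. Two bonds must break, C8-C11 and C2-C7, and C7-C11 rises to a double bond in the ethylene that leaves. The six ring carbons end up as a benzene ring, still carrying the pentafluorophenyl group.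

What could you make of that with no numbers at all? The forecaster reasoned that the new benzene ring would supply a large driving force. The forecaster concluded that the transition state should therefore come early along the path. The forecaster pictured the two breaking bonds stretched only moderately at that point. The forecaster assumed that the near-symmetry of the bicyclic frame would keep the two stretched bonds close in length, and it guessed a separate length for each. The pentafluorophenyl group was expected to matter little for those lengths. The forecaster judged that the gain of the ring should bring the barrier well below that of an unactivated fragmentation, and it settled on a figure for that barrier.

Now take the calculation, one item at a time, and start with the bonds that must go. The calculation has C8-C11 measuring 1.57 Å at the reactant end of the path and C8-C11 measuring 2.12 Å at the transition state. The forecast of 2.20 Å for C8-C11 is 0.08 Å longer than the calculated value and counts as a hit.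

Cross to the other end of the bridge, where you find C2-C7 measuring 1.57 Å at the reactant end of the path and C2-C7 measuring 2.09 Å at the transition state. The forecast of 2.22 Å for C2-C7 is 0.13 Å longer than the calculated value and counts as a hit. C8-C11 at the transition state, 2.12 Å, and C2-C7, 2.09 Å, are about the same.

Lengths are one way to look at a bond; what about its order? The bond orders are of Wiberg's kind, in the IAO basis and the charges are IAO charges, at B3LYP-D3(BJ)/def2-SVP. The two bonds that break carry a C8-C11 bond order of 0.47 at the transition state and a C2-C7 bond order of 0.49. The departing bridge shows a C7-C11 bond order of 1.42. The ring bonds drawn double stand at a C9-C5 bond order of 1.60 and a C4-C3 bond order of 1.67. The ring bonds drawn single at C8 show a C8-C9 bond order of 1.21 and a C8-C3 bond order of 1.21. Those at C2 show a C5-C2 bond order of 1.17 and a C2-C4 bond order of 1.21.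

And the charges on the carbons of the bridge? On one of them you find -0.23 e on C7 at the reactant end of the path and -0.27 e on C7 at the transition state. On its partner you find -0.23 e on C11 at the reactant end of the path and -0.27 e on C11 at the transition state.

How far have the breaking bonds come? C8-C11 stands at 51% of its change in bond order, and C2-C7 stands at 49% of its change in bond order. The two breaking bonds have made 50% of their change in bond order on average. Where does that place the transition state on the path? The blind forecast that the transition state would be early does not hold: the saddle point is central.

Two facts about the path itself belong here. The path has a single stage. Along the path C8-C11 and C2-C7 change together, and the calculation assigns a synchronicity of 0.98 at the transition state.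

That leaves the energy. How high is the climb? What follows is electronic energy with zero-point energy at ωB97M-V/def2-TZVP on geometries from B3LYP-D3(BJ)/def2-SVP in the gas phase wherever nothing else is named, with each barrier counted from the minimum at the reactant end of the path. For the step from end to end there is a reaction energy in electronic energy with zero-point energy between the minima at the two ends of the path at ωB97M-V/def2-TZVP//B3LYP-D3(BJ)/def2-SVP in the gas phase that comes to -4.2 kcal/mol. The climb itself comes out as a barrier in electronic energy with zero-point energy above the minimum at the reactant end of the path at ωB97M-V/def2-TZVP//B3LYP-D3(BJ)/def2-SVP in the gas phase that comes to 32.8 kcal/mol. The blind forecast of 30.0 kcal/mol for the barrier in electronic energy with zero-point energy above the minimum at the reactant end of the path at ωB97M-V/def2-TZVP//B3LYP-D3(BJ)/def2-SVP in the gas phase lies 2.8 kcal/mol under the calculated value.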